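`FC(F)(F)[C@@H:5]([CH:6]=[CH2:1])[O:4][C:7]#[N:2]>>FC(F)(F)/[CH:5]=[CH:6]\[CH2:1][N:2]=[C:7]=[O:4]`

`COC[C@H:5]([CH:6]=[CH2:1])[O:4][C:7]#[N:2]>>COC/[CH:5]=[CH:6]\[CH2:1][N:2]=[C:7]=[O:4]`

The two reactions drawn here belong to one class: read from left to right, each is a [3,3]-sigmatropic rearrangement of an allylic cyanate or thiocyanate to an isocyanate or isothiocyanate.

The single change between the two structures lies on C5: the trifluoromethyl member carries a trifluoromethyl group there, the methoxymethyl member a methoxymethyl group, a methylene joined to C5 and to a methoxy oxygen. Everything else in the two reactants is the same. In each, C5 is a stereocentre that bears one hydrogen, the vinyl unit of C6 and C1, with a double bond between these two carbons, and O4, which is joined to the cyano carbon C7; C7 is triple-bonded to N2. In both reactions N2-C1 forms and O4-C5 breaks, in the same step, and the six atoms C1, C6, C5, O4, C7 and N2 form the reacting ring. C7-O4 rises to a double bond, C5-C6 rises to a double bond, and C6-C1 drops to a single bond. The varied group stands directly on C5, an atom that changes its bonds, and none of the group's own bonds changes. Each product is an isocyanate, with C7 double-bonded to both N2 and O4, C1 a methylene on N2, and the varied group and C1 on the same side of the C5-C6 double bond.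

Electronic energy and the gas phase apply to every barrier here; no structure is optimised anew for either level: the geometries are those of B3LYP-D3(BJ)/def2-SVP; either member's barrier starts from the reactant at its lowest located minimum; a gap is called only where it is larger than 1.0 kcal/mol. At B3LYP-D3(BJ)/def2-SVP one finds a barrier of 15.6 kcal/mol for the trifluoromethyl member and of 15.4 kcal/mol for the methoxymethyl member; with 0.2 kcal/mol between the two, the barriers are too close to call. For the trifluoromethyl member the barrier at B3LYP-D3(BJ)/def2-TZVP is 14.4 kcal/mol, for the methoxymethyl member it is 13.3 kcal/mol; the gap is 1.1 kcal/mol, and the lower barrier is the methoxymethyl member's. Set against B3LYP-D3(BJ)/def2-SVP, B3LYP-D3(BJ)/def2-TZVP moves the trifluoromethyl member's barrier by -1.2 kcal/mol and the methoxymethyl member's by -2.1 kcal/mol: the gap (the methoxymethyl member's barrier less the trifluoromethyl member's) goes from -0.2 kcal/mol to -1.1 kcal/mol and so moves by 0.9 kcal/mol. Over 206 counted pairs, made of 148 reactions of this class, a gap moves by 0.4 kcal/mol in the median where a barrier moves by 2.0 kcal/mol (sizes alone), and by 0.7 kcal/mol or less in eight pairs of ten; where the gap is called at B3LYP-D3(BJ)/def2-SVP, in 141 pairs, the order holds at B3LYP-D3(BJ)/def2-TZVP in 134, turns in none and is too close to call in 7; the count takes in this pair too. Turning to a further pair of the class, carry the gap over from B3LYP-D3(BJ)/def2-SVP to B3LYP-D3(BJ)/def2-TZVP unchanged and allow 0.7 kcal/mol, which covers eight cases of ten; a barrier by itself moves by 2.0 kcal/mol in the median, at least twice as far as a gap (0.4 kcal/mol); these numbers are on the change of level alone, not on how true either level is. Here the gap moves by 0.9 kcal/mol, which is beyond the allowance of 0.7 kcal/mol; too close to call at B3LYP-D3(BJ)/def2-SVP, the pair's order is called at B3LYP-D3(BJ)/def2-TZVP: the methoxymethyl member has the lower barrier.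

How often such an estimate holds was counted on some computed cases of the class; for further cases it may hold less often.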